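`[CH2:4]=[CH:1][CH:2]=[CH2:5].C1CC1[CH:3]=[O:9]>>C1CC1[C@H:3]1[CH2:4][CH:1]=[CH:2][CH2:5][O:9]1`

`F/[CH:5]=[CH:2]/[CH:1]=[CH2:4].C1CC1[CH:3]=[O:9]>>F[C@H:5]1[CH:2]=[CH:1][CH2:4][C@H:3](C2CC2)[O:9]1`

One class holds both reactions shown: taken from left to right as drawn, either one is a hetero-Diels-Alder reaction of a diene with a heterodienophile.

The two structures differ at one position: one of the two hydrogen atoms on C5 in the hydrogen member is a fluorine atom in the fluoro member. The left-hand side of each reaction holds two molecules. One is a diene whose four carbons run C4, C1, C2, C5; the other is an aldehyde whose carbonyl carbon C3, bonded to O9, bears a cyclopropyl group. The right-hand side of each holds one molecule, with a six-membered ring of five carbon atoms and one oxygen atom, in the sequence C3, C4, C1, C2, C5, O9. Two bonds form, C4-C3 and C5-O9, and these close the ring. C4-C1, C2-C5 and C3-O9 are drawn double on the left-hand side, and each drops to a single bond. C1-C2 rises to a double bond. The changed group stands directly on an atom whose bonds change, on both sides. On the left-hand side, C5 is a terminal diene carbon doubly bonded to C2. On the right-hand side, C5 is a ring carbon bonded to C2 and O9, and the group shares that carbon with the new bond C5-O9.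

A difference of 1.0 kcal/mol or less is too close to call; above that, the lower reaction energy is the more negative or less positive one; the structures of reactants and products were optimised once, in the gas phase, and both media use them; one definition serves both members: right-hand side less left-hand side, taken between the separate, relaxed molecules of the two sides; the reaction energies compared are electronic ones, from the single level B3LYP-D3(BJ)/def2-SVP.

Taken in the gas phase, the reaction energy is -22.6 kcal/mol in the hydrogen member's case and -31.6 kcal/mol in the fluoro member's; the difference comes to 9.0 kcal/mol, and the lower value belongs to the fluoro member.

The hydrogen member has a reaction energy of -21.5 kcal/mol in a conductor-like polarizable continuum model of toluene, the fluoro member one of -30.2 kcal/mol; the fluoro member's reaction energy is the lower of the two, by 8.7 kcal/mol.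

Run the fluoro member's reaction forwards and the hydrogen member's backwards, on paper: the energy of that exchange is the fluoro member's reaction energy less the hydrogen member's.

As the medium changes, the hydrogen member's reaction energy shifts by +1.1 kcal/mol, the fluoro member's by +1.4 kcal/mol; the difference was -9.0 kcal/mol and becomes -8.7 kcal/mol: a change of 0.3 kcal/mol.

The count for this class covers 479 pairs built from 470 reactions: 0.3 kcal/mol is the median size of a difference's change, 1.1 kcal/mol that of a reaction energy's shift; in eight pairs out of ten the change is 0.7 kcal/mol or less; of 337 pairs with a lower member in the gas phase, that member is still the lower in the conductor-like model of toluene in 324, the other one in none, and the call is too close in 13; that count includes this pair.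

Looking ahead to the next pair of this class, the difference in the conductor-like model of toluene can be put equal to the one in the gas phase, a rule that is off by 0.7 kcal/mol or less eight times out of ten; the ranking is kept in 324 of 337 ranked pairs; the 0.3 kcal/mol of a difference compares with 1.1 kcal/mol for a reaction energy on its own: at least double; the counts compare one setting with the other and give no verdict on the continuum model.

This pair's own difference changes by 0.3 kcal/mol between the two settings, within the rule's 0.7 kcal/mol; and the fluoro member keeps the lower reaction energy from the gas phase to the conductor-like model of toluene.

How often such an estimate holds was counted on some computed cases of the class; for further cases it may hold less often.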